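In `C/[CH:8]=[CH:1]/[CH2:7][CH2:5]/[CH:2]=[CH:3]/c1ccccc1>>C[C@H:8]([CH:1]=[CH2:7])[C@H:3](c1ccccc1)[CH:2]=[CH2:5]` the bond C8-C3 has to be made and the bond C7-C5 has to be broken. As drawn, from left to right, this step is a Cope rearrangement. The reactant is an open chain of six reacting carbons in the sequence C8, C1, C7, C5, C2, C3, and it holds two double bonds, C8-C1 and C2-C3. Each of these is drawn trans. The methylene carbons C7 and C5 are joined to each other by the single bond C7-C5, and they link the two double bonds. C8, at the outer end of one double bond, carries a methyl group; C3, at the outer end of the other, carries a phenyl group. In the product, C8-C3 is the new bond, C8-C1 and C2-C3 are single bonds, and C1-C7 and C5-C2 are double bonds. C7 and C5 are now methylene ends of two vinyl groups. C8 bears methyl, hydrogen and the vinyl group of C1; C3 bears phenyl, hydrogen and the vinyl group of C2, and both are drawn as stereocentres. B3LYP-D3(BJ)/def2-SVP, gas phase, for energies, geometries and harmonic frequencies alike; in this class one molecule passes through the saddle point, and both barriers count from the reactant at its lowest located minimum. A barrier with zero-point energy is the electronic barrier plus the change in the energy that vibrations retain at absolute zero. -1.2 kcal/mol: that is the correction of this step, whose barrier is 33.8 kcal/mol in electronic energy and 32.6 kcal/mol with zero-point energy. 506 steps counted for the class: a median correction of -1.1 kcal/mol, four in five between -1.5 kcal/mol and -0.5 kcal/mol; this step's correction lies inside that range. On a further step of the class take 1.1 kcal/mol off the electronic barrier and keep a margin of 0.6 kcal/mol: that held in at least four of five counted steps. Here: 33.8 kcal/mol less 1.1 kcal/mol leaves 32.7 kcal/mol, against 32.6 kcal/mol computed: 0.1 kcal/mol apart, inside the margin.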